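I start with what is drawn. The first reaction is `[CH2:7]=[N+:9]=[N-:1].Fc1c(F)c(F)c([C:2]#[CH:3])c(F)c1F>>Fc1c(F)c(F)c([C:2]2=[CH:3][CH2:7][N:9]=[N:1]2)c(F)c1F`. The second keeps the same diazo partner, `[CH2:7]=[N+:9]=[N-:1]`, and swaps the alkyne for `[CH:3]#[C:2]c1cccc(C#N)c1`. In both alkynes C3 carries a hydrogen and C2 carries the aryl ring. That ring is the one change: pentafluorophenyl in one member, 3-cyanophenyl in the other. It sits directly on a reacting atom. C7 bonds to C3 and N1 bonds to C2. Two bonds form, and the product ring has five atoms. C7-N9 drops to a single bond and C2-C3 drops to a double bond in the same step.

What would the structures lead one to expect? The forecaster reasoned that an aryl group on C2 would pass on its electronic pull efficiently. It expected the meta cyano group to act mainly by induction through the ring. The forecaster thought that five fluorines would pull harder than one cyano group. It expected the two ortho fluorines to act at short range on C2. It expected lone-pair donation from the fluorines to blunt this pull somewhat. The forecaster concluded that the inductive pull of the fluorines should prevail, and that the pentafluorophenyl member should have the lower barrier. It reasoned that the two barriers would stay close because both rings should be electron-poor.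

Unless something else is named, an energy here is an electronic energy at ωB97M-V/def2-TZVP on geometries from B3LYP-D3(BJ)/def2-SVP in the gas phase, and a barrier is counted from the separated molecules. On the direction of the effect, the blind forecast that the pentafluorophenyl member would have the lower barrier holds: the barrier in electronic energy above the separated molecules at ωB97M-V/def2-TZVP//B3LYP-D3(BJ)/def2-SVP in the gas phase for the pentafluorophenyl member, 13.9 kcal/mol, is lower than that for the 3-cyanophenyl member, 15.5 kcal/mol. The blind forecast of 1.2 kcal/mol for the gap by which the pentafluorophenyl member would lie below the other, both barriers taken in electronic energy above the separated molecules at ωB97M-V/def2-TZVP//B3LYP-D3(BJ)/def2-SVP in the gas phase, came out 0.4 kcal/mol too small, which counts as a hit. From one member to the other, the barrier in electronic energy above the separated molecules at ωB97M-V/def2-TZVP//B3LYP-D3(BJ)/def2-SVP in the gas phase of the 3-cyanophenyl member lies 1.6 kcal/mol above that of the pentafluorophenyl member.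

Now I look at the transition states, one bond at a time. Bond orders are Wiberg bond orders in the IAO basis and charges are IAO charges, at B3LYP-D3(BJ)/def2-SVP. The group stands on C2. The bond I ask about is N1-C2, then C7-C3. The two members are about the same in the C7-C3 distance, the N1-C2 distance, the charge on C7, the charge on N1 and the charge on C2, all at the transition state.

How evenly do the two new bonds come on? C7-C3 is further along than N1-C2 at the transition state of the pentafluorophenyl member, and C7-C3 is further along than N1-C2 at the transition state of the 3-cyanophenyl member. Where does the saddle point stand on the path? The transition state is early in both members.

The charge on C3 comes next. The calculation has C3 with a charge of -0.19 e at the transition state of the pentafluorophenyl member, beside C3 with a charge of -0.21 e at the transition state of the 3-cyanophenyl member.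

Where does the step end? The reaction energy in electronic energy between the separate, relaxed molecules of the two sides at ωB97M-V/def2-TZVP//B3LYP-D3(BJ)/def2-SVP in the gas phase for the 3-cyanophenyl member, -58.3 kcal/mol, is lower than that for the pentafluorophenyl member, -56.8 kcal/mol.

One look at the geometry's own level remains. The barrier in electronic energy above the separated molecules at B3LYP-D3(BJ)/def2-SVP in the gas phase for the 3-cyanophenyl member, 11.5 kcal/mol, is higher than that for the pentafluorophenyl member, 10.2 kcal/mol.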